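Which bonds have to be made and broken in `[N-:3]=[N+:4]=[O:5].CCCC[C:6]#[CH:1]>>CCCC[c:6]1[n:3][n:4][o:5][cH:1]1`? The step drawn here, read from left to right, is a 1,3-dipolar cycloaddition of nitrous oxide to an alkyne.

Two bonds form, O5-C1 and N3-C6. No bond is drawn as breaking: O5-N4, N4-N3 and C1-C6 join the same atoms on both sides of the arrow.

What stands at the reacting atoms? Nitrous oxide is a chain of three atoms, with the formal negative charge on N3, the formal positive charge on N4, and O5 at the other end. The second molecule is a terminal alkyne: C1 bears a hydrogen and C6 a butyl chain.

What is new in the product? A five-membered ring closes. C1 now bears O5 and its hydrogen, C6 bears N3 and the butyl chain, and the formal charges are gone.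

The geometries come from B3LYP-D3(BJ)/def2-SVP; the barriers, electronic energies in the gas phase, count from the separated molecules. 27.5 kcal/mol at B3LYP/def2-SVP, 23.4 kcal/mol at B3LYP-D3(BJ)/def2-SVP: this step's barrier moves by -4.1 kcal/mol between the two. The median move among 119 steps of its class computed alike is -4.4 kcal/mol; eight of ten of those steps lie between -5.2 kcal/mol and -3.9 kcal/mol: this step lies inside that span. The barrier at B3LYP/def2-SVP with the class's median added came within 0.8 kcal/mol of the barrier at B3LYP-D3(BJ)/def2-SVP in eight of ten or more of these steps: allow for as much on a next step of the class. With nothing added this step's barriers at B3LYP/def2-SVP and at B3LYP-D3(BJ)/def2-SVP lie 4.1 kcal/mol apart; adding the median gives 23.1 kcal/mol and leaves 0.3 kcal/mol: within the allowance. This step is itself among the 119 steps counted.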